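In `C[Si](C)(C)/[CH:5]=[CH:2]\[CH:7]=[CH2:1].FC(F)[CH:9]=[O:4]>>C[Si](C)(C)[C@@H:5]1[CH:2]=[CH:7][CH2:1][C@@H:9](C(F)F)[O:4]1`, a trimethylsilyl group sits on C5, one end of the diene, and the other end, C1, is a methylene end carrying no substituent. On the partner, the aldehyde carbon C9 bears a difluoromethyl group and a hydrogen, and O4 is the carbonyl oxygen. As drawn, from left to right, this step is a hetero-Diels-Alder reaction of a diene with a heterodienophile. C1-C9 and C5-O4 are the new bonds, and they close a six-membered ring in the product. C1-C7, C2-C5 and C9-O4 drop to single bonds, and C7-C2 rises to a double bond.

The saddle point of this step and the minima on both sides were optimised at B3LYP-D3(BJ)/def2-SVP in the gas phase, and every other level in this discussion is a single point on those geometries. At the saddle point the reacting atoms form a ring of six atoms, and the arrangement is endo, with difluoromethyl as the reference group. How high is the barrier at each level, what reaction energy goes with it, and how far does each barrier stand from the value at the geometry's own level?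

Unless something else is named, an energy here is an electronic energy at B3LYP-D3(BJ)/def2-SVP in the gas phase and a barrier is counted from the separated molecules. The calculation gives a 14.5 kcal/mol barrier in electronic energy above the separated molecules at B3LYP-D3(BJ)/def2-SVP in the gas phase. For the whole step, the computed figure is a -33.6 kcal/mol reaction energy in electronic energy between the separate, relaxed molecules of the two sides at B3LYP-D3(BJ)/def2-SVP in the gas phase.

Next comes B3LYP/def2-SVP, on the same basis set as the geometry's level. The saddle point here carries a 24.5 kcal/mol barrier in electronic energy above the separated molecules at B3LYP/def2-SVP//B3LYP-D3(BJ)/def2-SVP in the gas phase. With it goes a -26.2 kcal/mol reaction energy in electronic energy between the separate, relaxed molecules of the two sides at B3LYP/def2-SVP//B3LYP-D3(BJ)/def2-SVP in the gas phase. In electronic energy in the gas phase, the change from B3LYP-D3(BJ)/def2-SVP to B3LYP/def2-SVP//B3LYP-D3(BJ)/def2-SVP raises the barrier, counted from the separated molecules, by 10.0 kcal/mol.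

Another basis set enters with B3LYP/6-31G(d). The step now has a 23.9 kcal/mol barrier in electronic energy above the separated molecules at B3LYP/6-31G(d)//B3LYP-D3(BJ)/def2-SVP in the gas phase. Beside that barrier stands a -25.1 kcal/mol reaction energy in electronic energy between the separate, relaxed molecules of the two sides at B3LYP/6-31G(d)//B3LYP-D3(BJ)/def2-SVP in the gas phase. In electronic energy in the gas phase, the change from B3LYP-D3(BJ)/def2-SVP to B3LYP/6-31G(d)//B3LYP-D3(BJ)/def2-SVP raises the barrier, counted from the separated molecules, by 9.4 kcal/mol.

The remaining two levels share a basis set of their own, and ωB97X-D/def2-TZVP is the next in line. Its single point yields a 23.3 kcal/mol barrier in electronic energy above the separated molecules at ωB97X-D/def2-TZVP//B3LYP-D3(BJ)/def2-SVP in the gas phase. For the two sides of the step there is a -30.7 kcal/mol reaction energy in electronic energy between the separate, relaxed molecules of the two sides at ωB97X-D/def2-TZVP//B3LYP-D3(BJ)/def2-SVP in the gas phase. In electronic energy in the gas phase, the change from B3LYP-D3(BJ)/def2-SVP to ωB97X-D/def2-TZVP//B3LYP-D3(BJ)/def2-SVP raises the barrier, counted from the separated molecules, by 8.8 kcal/mol.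

The series closes with ωB97M-V/def2-TZVP. The saddle point in this case carries a 21.3 kcal/mol barrier in electronic energy above the separated molecules at ωB97M-V/def2-TZVP//B3LYP-D3(BJ)/def2-SVP in the gas phase. The whole step comes to a -32.6 kcal/mol reaction energy in electronic energy between the separate, relaxed molecules of the two sides at ωB97M-V/def2-TZVP//B3LYP-D3(BJ)/def2-SVP in the gas phase. In electronic energy in the gas phase, the change from B3LYP-D3(BJ)/def2-SVP to ωB97M-V/def2-TZVP//B3LYP-D3(BJ)/def2-SVP raises the barrier, counted from the separated molecules, by 6.8 kcal/mol.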